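The question: for the step `C/[CH:7]=[CH:6]/[CH:8]=[CH2:3].O=[N+]([O-])/[CH:9]=[CH:5]/C(F)(F)F>>C[C@@H:7]1[CH:6]=[CH:8][CH2:3][C@@H:5](C(F)(F)F)[C@@H:9]1[N+](=O)[O-]`, what barrier and what reaction energy does each level of theory assign to the same optimised structures?

Two bonds have to be made, C3-C5 and C7-C9. No bond is broken outright. C3-C8, C6-C7 and C5-C9 each drop to a single bond, and C8-C6 rises to a double bond. C3 is the methylene end of the four-carbon chain C3, C8, C6, C7, and C7 carries the methyl group. On the other molecule, C5 carries the trifluoromethyl group and C9 the nitro group. The product holds a six-membered ring of C3, C5, C9, C7, C6 and C8. The step drawn here, read from left to right, is a Diels-Alder reaction. At the saddle point the reacting atoms form a six-membered ring, and the transition state is endo, with nitro as the reference group.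

The saddle point and the minima on both sides were optimised at B3LYP-D3(BJ)/def2-SVP, and every other level here is a single point on those geometries. What does the geometry's own level give, and what does each single point give? Unless something else is named, barriers are counted from the separated molecules and given in electronic energy, in the gas phase, at B3LYP-D3(BJ)/def2-SVP. The calculation assigns the step a barrier of 2.0 kcal/mol above the separated molecules, in electronic energy at B3LYP-D3(BJ)/def2-SVP in the gas phase. For the whole step there is a reaction energy that comes to -51.4 kcal/mol between the separate, relaxed molecules of the two sides, in electronic energy at B3LYP-D3(BJ)/def2-SVP in the gas phase.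

The first single point changes the basis set alone. It gives a reaction energy that comes to -50.1 kcal/mol between the separate, relaxed molecules of the two sides, in electronic energy at B3LYP-D3(BJ)/6-31G(d)//B3LYP-D3(BJ)/def2-SVP in the gas phase. In electronic energy in the gas phase, the change from B3LYP-D3(BJ)/def2-SVP to B3LYP-D3(BJ)/6-31G(d)//B3LYP-D3(BJ)/def2-SVP moves the barrier, counted from the separated molecules, by 0.2 kcal/mol: the two values count as about the same. The saddle point on this count carries a barrier of 1.8 kcal/mol above the separated molecules, in electronic energy at B3LYP-D3(BJ)/6-31G(d)//B3LYP-D3(BJ)/def2-SVP in the gas phase. From the other starting point comes a barrier of 7.7 kcal/mol above the complex of the two partners, in electronic energy at B3LYP-D3(BJ)/6-31G(d)//B3LYP-D3(BJ)/def2-SVP in the gas phase. The depth of the complex is no sharp number here: in a double-zeta basis close partners borrow each other's basis functions, and that lowers both the complex and the transition state by a few kcal/mol against the separated molecules.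

The next single point keeps the basis set and changes the functional. Its reaction energy is stated first, as a reaction energy that comes to -60.9 kcal/mol between the separate, relaxed molecules of the two sides, in electronic energy at PBE0-D3(BJ)/def2-SVP//B3LYP-D3(BJ)/def2-SVP in the gas phase. For the saddle point there is a barrier of 0.9 kcal/mol above the separated molecules, in electronic energy at PBE0-D3(BJ)/def2-SVP//B3LYP-D3(BJ)/def2-SVP in the gas phase. Counted from the complex, this becomes a barrier of 5.9 kcal/mol above the complex of the two partners, in electronic energy at PBE0-D3(BJ)/def2-SVP//B3LYP-D3(BJ)/def2-SVP in the gas phase. As for the shift, in electronic energy in the gas phase, the change from B3LYP-D3(BJ)/def2-SVP to PBE0-D3(BJ)/def2-SVP//B3LYP-D3(BJ)/def2-SVP lowers the barrier, counted from the separated molecules, by 1.1 kcal/mol.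

The remaining single point changes functional and basis set at once. It yields a reaction energy that comes to -53.0 kcal/mol between the separate, relaxed molecules of the two sides, in electronic energy at ωB97X-D/6-311+G(d,p)//B3LYP-D3(BJ)/def2-SVP in the gas phase. The saddle point here has a barrier of 8.8 kcal/mol above the separated molecules, in electronic energy at ωB97X-D/6-311+G(d,p)//B3LYP-D3(BJ)/def2-SVP in the gas phase. Against the geometry's own level, in electronic energy in the gas phase, the change from B3LYP-D3(BJ)/def2-SVP to ωB97X-D/6-311+G(d,p)//B3LYP-D3(BJ)/def2-SVP raises the barrier, counted from the separated molecules, by 6.8 kcal/mol.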